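On the board we draw `C=[C:7](C)[C:2](O)(C#N)[OH:6]>>N#C[C:2](O)=[O:6].C=[CH:7]C` and call it the first reaction, and beside it `C[C:4](O)([OH:9])[C:3](C)(C)[C:5]#N>>C[C:4](O)=[C:3](C)C.N#[C:5][OH:9]`, the second reaction. We start with the named atoms. In the first reaction C2 is a saturated carbon with four substituents: two hydroxyl groups, the cyano group and the alkene carbon C7. O6 is the oxygen of one of those hydroxyl groups, and H6 is the hydrogen on that oxygen. C7 is the inner carbon of the alkene: it holds the methylene end by its double bond, and a methyl group and C2 by single bonds. It bears no hydrogen of its own at the start.

In the second reaction C4 is again a saturated carbon with two hydroxyl groups, and its other two substituents are a methyl group and C3. O9 is the oxygen of one of those hydroxyl groups. C3 is the neighbouring quaternary carbon: it holds two methyl groups, the cyano group and C4. C5 is the carbon of that cyano group, triply bonded to its nitrogen and singly bonded to C3.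

Now we follow the atoms of the first reaction. C7-H6 forms. H6-O6 breaks, and C7-C2 breaks in the same step. C2-O6 rises to a double bond. The ring of reacting atoms at this saddle point has four atoms: C7, C2, O6 and H6. On the right of the arrow we find a carboxylic acid. C2 now carries O6 as its carbonyl oxygen, and it keeps its other hydroxyl group and the cyano group. Beside the acid stands propene, in which C7 holds the former H6 at the place where C2 was attached. The methylene end, its double bond and the methyl group come through unchanged, and the cyano group simply rides along on the acid.

Now the atoms of the second reaction. O9-C5 forms. C3-C5 breaks, and C4-O9 breaks in the same step. C4-C3 rises to a double bond. Here too the reacting atoms form a ring of four atoms at the saddle point: C4, C3, C5 and O9. The hydroxyl group on C4 travels as a unit, its oxygen and its hydrogen still joined, and it ends on the cyano carbon. On the right of the arrow we find an enol: C4 keeps its methyl group and its other hydroxyl group, C3 keeps its two methyl groups, and a double bond now joins the two carbons. Beside the enol stands cyanic acid, with O9 on C5 and the triple bond to nitrogen still in place.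

We read the two drawings against each other. Each left-hand structure holds a carbon with two hydroxyl groups, and each holds a cyano group. In each reaction one bond forms, two break, and one single bond ends as a double bond. One of the broken bonds is a carbon-carbon single bond in both. The travelling piece is where they part. In the first reaction a lone hydrogen goes from oxygen to carbon. In the second reaction a whole hydroxyl group goes from carbon to carbon. The cyano group is a bystander in the first reaction, and its carbon is a reacting atom in the second. The diol carbon ends as a carbonyl carbon in the first reaction and as an enol carbon in the second. The hydrogens of the first reaction sit on the methylene end, the methyl group and the hydroxyl groups, and those of the second reaction sit on the methyl groups and the hydroxyl groups. Side by side on the board, in the first reaction a hydrogen is among the atoms whose bonds form or break, in the second reaction none is; both start from one molecule and end as more than one; the two are paired because their electronic barriers lie within 5.0 kcal/mol, their heavy atoms within three, they share no molecule and are not of one class.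

The level is ωB97M-V/def2-TZVP on geometries from B3LYP-D3(BJ)/def2-SVP in the gas phase throughout; each barrier is counted from the minimum at the reactant end of the path. A frequency calculation at B3LYP-D3(BJ)/def2-SVP gives the zero-point and thermal terms; the temperature is 298.15 K. For the first reaction, in kcal/mol: 77.8 in electronic energy, 73.0 with zero-point energy, 73.0 as an enthalpy, 72.6 as a free energy (harmonic, 1 atm), 72.7 as a free energy (low modes after Grimme, 1 M). For the second reaction, in kcal/mol: 76.6 in electronic energy, 74.5 with zero-point energy, 74.3 as an enthalpy, 74.5 as a free energy (harmonic, 1 atm), 74.6 as a free energy (low modes after Grimme, 1 M). From 1 atm to 1 M neither free-energy barrier moves: in each reaction one species becomes one saddle point. Apart from the standard state, the last step moves the first reaction's barrier by about +0.1 and the second's by about +0.2 kcal/mol: the low modes' treatment after Grimme.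

The first reaction's barrier is the higher by 1.2 kcal/mol in electronic energy and the lower by 1.9 kcal/mol in free energy (low modes after Grimme, 1 M): the two have changed places. Zero-point energy changes the first reaction's barrier less the second's by -2.7, the step to enthalpy by +0.2, the step to free energy by -0.6 and the last step by 0.0 kcal/mol; a plus raises the first reaction's barrier against the second's. The largest of the four parts is that of zero-point energy; in 81 of every 100 pairs of this kind (a hydrogen at the changing bonds in one reaction alone; both from one molecule to more than one) chosen as this one is, computed alike, in which one step leads at all, the same step leads. Adding zero-point energy moves the first reaction's barrier by -4.8 and the second reaction's by -2.1 kcal/mol: the first reaction's step is the lower.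

On the board, H6-O6 breaks in a hydroxyl group on C2, the carbon that also carries the cyano group. Counted off the drawings, the first reaction has seven bonds to hydrogen at its start and the second eleven. Above 2,500 cm-1 the first reaction has seven modes in the reactant and six at the saddle point, the second eleven and eleven; in both the first count equals the number of bonds to hydrogen atoms; in the first reaction one bond to hydrogen breaks, H6-O6, and one such mode is missing at the saddle point; in the second reaction none breaks and none is missing. The first reaction's zero-point step has -5.8 from the modes above 2,500 cm-1 and +1.0 kcal/mol from all other modes together, the second's -0.4 and -1.7 kcal/mol: the part of the modes above 2,500 cm-1 is the lower in the first reaction. The zero-point step is the lower where a hydrogen is among the atoms whose bonds form or break, as in 82 of 100 pairs of this kind; here every pair of the kind is counted, whichever step leads, and only the two zero-point steps are compared. The modes above 2,500 cm-1 are the stretches of the bonds to hydrogen; in the first reaction the hydrogen whose bond breaks has no such stretch at the saddle point, and that stretch's zero-point energy comes off the barrier; all other modes together close again 2.7 kcal/mol of the gap of 5.4 kcal/mol that the modes above 2,500 cm-1 put between the two zero-point steps.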